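The question is which bonds change in this step, and how its barrier on one set of geometries differs between two kinds of calculation. In `COC[n:8]1[n:4][n:7][c:9](C(F)(F)F)[n:1]1>>COC[N-:8][N+:1]#[C:9]C(F)(F)F.[N:4]#[N:7]`, the bonds that have to break are C9-N7 and N8-N4, and every bond on the right joins atoms that are already neighbours on the left. The step drawn here, read from left to right, is a loss of dinitrogen from a 2,5-disubstituted tetrazole to a nitrile imine.

The reactant `COC[n:8]1[n:4][n:7][c:9](C(F)(F)F)[n:1]1` is a single five-membered ring of four nitrogen atoms and one carbon atom, read round as N8, N4, N7, C9 and N1. Two of these ring atoms carry substituents. N8 bears a methoxymethyl group through its methylene carbon, and C9 bears a trifluoromethyl group. N4, N7 and N1 carry neither a substituent nor a hydrogen, and the ring as drawn has no formal charge. N8 stands between N4 and N1, and C9 stands between N7 and N1. The two breaking bonds therefore lie on either side of the pair N4 and N7. Cutting C9-N7 and N8-N4 takes that pair out of the ring as one unit, and the ring opens. The other three ring atoms, N8, N1 and C9, stay linked as an open chain. The bonds inside the two substituents are untouched. One molecule gives two. The small one, `[N:4]#[N:7]`, is dinitrogen, with a triple bond between N4 and N7. The other, `COC[N-:8][N+:1]#[C:9]C(F)(F)F`, is the nitrile imine: C9 now has a triple bond to N1, N1 bears a formal positive charge, and N8 bears a formal negative charge.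

The geometries come from B3LYP-D3(BJ)/def2-SVP; the barriers, electronic energies in the gas phase, count from the minimum at the reactant end of the path. At B3LYP-D3(BJ)/def2-SVP this step's barrier is 43.3 kcal/mol, at B3LYP-D3(BJ)/def2-TZVP 39.9 kcal/mol: a move by -3.4 kcal/mol. Eight of ten of the 40 steps of its class computed alike show a move between -3.6 kcal/mol and -3.3 kcal/mol, with a median of -3.4 kcal/mol: this step lies inside that span. The barrier at B3LYP-D3(BJ)/def2-SVP with the class's median added came within 0.2 kcal/mol of the barrier at B3LYP-D3(BJ)/def2-TZVP in eight of ten or more of these steps: allow for as much on a next step of the class. Tried on this step: 39.9 kcal/mol expected, 39.9 kcal/mol found at B3LYP-D3(BJ)/def2-TZVP: off by 0.0 kcal/mol, inside the allowance.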